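Put two starting structures side by side, `C/[CH:13]=[CH:2]/[C:7](=[O:9])[NH2:8]` and then `O[c+]1[n-][c:5](O)[cH:1][nH:4]1`, and read each of them atom by atom with me. The first reaction starts from an open chain. A methyl group sits on C13, C13 is joined to C2 by a double bond with the two chain ends drawn on opposite sides, and C2 carries the amide group: the carbonyl carbon C7, its oxygen O9 and the amino nitrogen N8 with two hydrogens. The second reaction starts from a ring of five atoms, three carbons and two nitrogens, with a hydroxyl group on two of the carbons. As drawn, the ring carries two formal charges: a plus on the carbon between the two nitrogens and a minus on the nitrogen that bears no hydrogen. Of its named atoms, C5 is a ring carbon with a hydroxyl group, C1 is the neighbour of C5 and holds the hydrogen H1, and N4 is the ring nitrogen next to C1, with a hydrogen of its own.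

Here is the chain's reaction in full: `C/[CH:13]=[CH:2]/[C:7](=[O:9])[NH2:8]>>C[C@H:13]([CH:2]=[C:7]=[O:9])[NH2:8]`. What moves? The amino group does. C7-N8 breaks and N8-C13 forms. The nitrogen leaves the carbonyl carbon and lands on the carbon that bears the methyl group. C2-C13 drops to a single bond, and C7-C2 rises to a double bond. O9 is doubly bonded to C7 in both drawings. At the end C2, C7 and O9 are linked by two double bonds in a row, a ketene group, where the start had an amide. C13 now has four different partners, the methyl group, a hydrogen, N8 and C2, and it is drawn as a stereocentre. At the saddle point N8, C13, C2 and C7 form a ring of four, and O9 stands outside it.

Now the ring's reaction: `O[c+]1[n-][c:5](O)[cH:1][nH:4]1>>OC1=N[C@H:5](O)[C-:1]=[NH+:4]1`. Here the traveller is a single hydrogen atom. C1-H1 breaks and C5-H1 forms, which takes H1 from one ring carbon to the adjacent one. C5-C1 drops to a single bond, and C1-N4 rises to a double bond. At the end C5 has four single bonds, to the hydroxyl oxygen, to the former H1, to C1 and to a ring nitrogen, and it is drawn as a stereocentre. C1 bears no hydrogen and is drawn with a minus, N4 with a plus. The two charges of the starting drawing are gone, and the unlabelled carbon and nitrogen that bore them are now joined by a double bond. The ring of five atoms is still there in the product. At the saddle point C5, C1 and H1 form a ring of three, and N4 stands outside it.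

Where are the two alike, read off the drawings alone? In each, one group shifts from one atom to another inside one molecule, a double bond changes its place along the way, and the atom that receives the group becomes a stereocentre. You also see plenty that sets them apart. One molecule is a neutral chain, the other a ring drawn with charges at the start and at the end. In the chain the amino group crosses from C7 to C13, with C2 between them. In the ring H1 goes from C1 to C5, two atoms that are bonded to each other. Sorting the two by what goes in, what moves and what comes out, one or more of the bonds that form or break in the second reaction end at a hydrogen atom, in the first reaction none does; both start from one molecule and end as one.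

All barriers here stand at ωB97M-V/def2-TZVP on geometries from B3LYP-D3(BJ)/def2-SVP in the gas phase; each barrier is counted from the minimum at the reactant end of the path. Zero-point and thermal terms come from a frequency calculation at B3LYP-D3(BJ)/def2-SVP, at 298.15 K. The barrier of the first reaction, kind by kind, in kcal/mol: 60.6 (electronic energy), 59.3 (with zero-point energy), 58.8 (enthalpy), 59.9 (free energy, harmonic, 1 atm), 59.8 (free energy, low modes after Grimme, 1 M). From electronic energy to free energy, the second reaction's barrier in kcal/mol reads 60.5 (electronic energy), 58.0 (zero-point energy added), 57.8 (enthalpy), 58.2 (free energy, harmonic, 1 atm), 58.2 (free energy, low modes after Grimme, 1 M). From 1 atm to 1 M neither free-energy barrier moves: in each reaction one species becomes one saddle point. The low modes' treatment after Grimme moves the first reaction's barrier by about 0.0 and the second's by about 0.0 kcal/mol in the last step, apart from the standard state.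

Place the amino shift among its computed relatives: -1.3 kcal/mol is the first reaction's zero-point step; the 2,894 reactions from one molecule with no hydrogen among the atoms whose bonds form or break, whose changing bonds close a ring of four, have a median of -1.9, with the first tenth at -3.3 and the last at -0.8 kcal/mol: it lies between the two tenths. The hydrogen shift between ring carbons has computed relatives too: -2.5 kcal/mol is the second reaction's zero-point step; the 830 reactions from one molecule, where a hydrogen goes from carbon to carbon, have a median of -3.7, with the first tenth at -5.2 and the last at -2.7 kcal/mol: it lies above the last. Side by side, amino shift against hydrogen shift, the calculation finds that adding zero-point energy moves the second reaction's barrier by -2.5 and the first reaction's by -1.3 kcal/mol: the second reaction's step is the lower by 1.2 kcal/mol. Count the bonds to hydrogen off the drawings, three on the methyl group, two on the alkene carbons and two on the amino nitrogen in the chain, then two on hydroxyl oxygens, one on carbon and one on nitrogen in the ring, and set the count beside the computed spectra: the first reaction has seven modes above 2,500 cm-1 in the reactant and seven at the saddle point; the second has four and three; in both the first count equals the number of bonds to hydrogen atoms. Each shift, amino and hydrogen, can be taken apart in the calculation: of the two zero-point steps the modes above 2,500 cm-1 give -0.5 in the first reaction and -4.9 kcal/mol in the second, 4.4 kcal/mol apart, the lower in the second reaction; all other modes together give -0.8 in the first and +2.4 kcal/mol in the second. Looking beyond our chain and our ring to other computed pairs, the zero-point step is the lower where a hydrogen is among the atoms whose bonds form or break, as in 79 of 100 pairs of this kind. The modes above 2,500 cm-1 are the stretches of the bonds to hydrogen; in the second reaction the hydrogen whose bond breaks has no such stretch at the saddle point, and that stretch's zero-point energy comes off the barrier. Back to the amino shift and the hydrogen shift as whole reactions: the two barriers, within 1.0 kcal/mol of each other in electronic energy, lie 1.6 kcal/mol apart in free energy (low modes after Grimme, 1 M), the first reaction's the higher.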